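What can I read off the two sides of this step before any number comes in, and how far can I carry those numbers to a further step?

Start with the drawing: `O=[c:5]1[o:2][c:4](-c2ccc(C3CC3)s2)[n:3][s:9]1>>O=[C:5]=[O:2].c1cc([C:4]#[N+:3][S-:9])sc1C1CC1`. The step drawn here, read from left to right, is a loss of carbon dioxide from a 1,3,4-oxathiazol-2-one to a nitrile sulfide.

Take the reacting atoms in turn. C4 carries a thiophene ring, joined through the thiophene carbon next to its sulfur, and the other carbon next to that sulfur bears a cyclopropyl group. C5 is a carbonyl carbon, with an exocyclic oxygen. The left side is one molecule, with a five-membered ring that holds oxygen, nitrogen and sulfur along with two carbons. The right side is two molecules. One is carbon dioxide, made up of C5, O2 and the exocyclic oxygen. The other is the nitrile sulfide, an open chain running from C4 through N3 to S9, with a formal positive charge on N3 and a formal negative charge on S9. Two bonds break: C4-O2 and S9-C5. No new bond joins atoms that were apart on the left. C5-O2, a single ring bond on the left, is drawn as a double bond on the right. C4-N3, a ring bond on the left, is drawn as a triple bond on the right.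

Each reaction energy is the difference between the separate, relaxed molecules of the two sides: what the product side has, less what the reactant side has; the class is one in which one molecule becomes two; energies, geometries and harmonic frequencies alike come from B3LYP-D3(BJ)/def2-SVP, gas phase; each species counts as an ideal gas at 1 atm, 298.15 K. For this step the calculation gives a reaction energy of 13.4 kcal/mol in electronic energy and of -0.6 kcal/mol in free energy: its correction is -14.0 kcal/mol. By itself the entropy term is -12.7 kcal/mol: each of the two products has translation and rotation of its own, where the one reactant had a single share; the rest of the correction, -1.3 kcal/mol, is zero-point energy and thermal enthalpy. Whatever the class, over 8,144 computed steps in which one molecule becomes two, the largest with 24 non-hydrogen atoms, the median of the corrections is -15.1 kcal/mol and four in five fall between -17.1 kcal/mol and -13.3 kcal/mol; a step of an unknown class can go by this: take 15.1 kcal/mol off its electronic reaction energy, give or take 2.0 kcal/mol. That margin comes from the steps counted, most of which lose a small molecule, and does not hold for every class: many steps that split a molecule take off about 18 kcal/mol. Within the class, over 261 counted steps, the correction has its median at -14.0 kcal/mol; -14.4 kcal/mol to -13.8 kcal/mol holds four of five; the step told here stands inside that range. To estimate the reaction energy in free energy of a further step of this class, take 14.0 kcal/mol off its electronic reaction energy and allow 0.4 kcal/mol (how far that range reaches from its median); the two margins come from how far the corrections scatter; the error of the level itself is in neither. Worked on this step, the rule by the count of molecules gives -1.7 kcal/mol; computed: -0.6 kcal/mol; 1.1 kcal/mol apart, inside the count's margin of 2.0 kcal/mol. The class's rule on this step: 13.4 kcal/mol less 14.0 kcal/mol gives -0.6 kcal/mol, which is the computed value to the tenth; the nearer estimate is the class's. On the same geometries ωB97M-V/def2-TZVP gives this step an electronic reaction energy of +21.9 kcal/mol. In free energy that makes +7.9 kcal/mol, so the sign there depends on the level.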